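Trust the drawing, and nothing else yet. The reaction as drawn is `[C-:3]#[O+:9].C=[CH:6][C:1](=C)C#N>>C=[CH:6][C:3](=[O:9])[C:1](=C)C#N`. On the left, C3 is triple-bonded to O9, with a formal minus charge on C3 and a formal plus charge on O9. In the other reactant, C1 carries the cyano group and a methylene end through a double bond, and C6 is a carbon with one hydrogen that carries a second methylene end through a double bond. A single bond joins C1 to C6. On the right, C3 stands between C1 and C6 and carries O9 through a double bond, while the cyano group and the methylene end remain on C1. So C3-C1 forms, C3-C6 forms and C1-C6 breaks: two new bonds on one carbon, and one bond lost between its two neighbours. C3-O9 is drawn triple on the left and double on the right. That much the structures say; they give no heights and no sequence. Where does the transition state lie, how high does it stand, and in what sequence do the bonds change?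

Two terms need fixing before any figure. Unless something else is named, an energy here is an electronic energy at B3LYP-D3(BJ)/def2-SVP in the gas phase, and a barrier is counted from the complex of the two partners. Likewise, bond orders are Wiberg bond orders in the IAO basis.

Start with C3 itself: how long are C3-C1 and C3-C6 at a point on the climb, and how long is C1-C6 there? 26% into the stretch of the path in which the bonds change, the electronic energy at B3LYP-D3(BJ)/def2-SVP in the gas phase stands at 61.6 kcal/mol above the complex of the two partners; C3-C1 is 1.65 Å long (bond order 0.63), C3-C6 is 2.19 Å long (0.12), C1-C6 is 1.56 Å long (0.90).

The calculation has three of the four labelled atoms in a ring at the transition state, C1, C3 and C6, with C3-O9 outside it. Where on the path does that transition state lie? The transition state lies at 46% of the stretch of the path in which the bonds change. How high does it stand? The climb comes out as a barrier of 91.5 kcal/mol in electronic energy above the complex of the two partners at B3LYP-D3(BJ)/def2-SVP in the gas phase. Beside it stands a barrier of 99.7 kcal/mol in electronic energy above the complex of the two partners at ωB97M-V/def2-TZVP//B3LYP-D3(BJ)/def2-SVP in the gas phase.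

Now C3-C1, C3-C6 and C1-C6, one pair at a time. Does C3-C6 keep pace with C3-C1? Along the path C3-C6 lags behind C3-C1. And does C1-C6, the bond that breaks, keep pace with C3-C1? Along the path C3-C1 changes before C1-C6. Does C1-C6 wait for C3-C6, or do those two go as a pair? Along the path C1-C6 and C3-C6 change together. How far has the bond order of the three bonds come at the transition state? The three forming and breaking bonds have made 65% of their change in bond order at the transition state, on average: by that measure (under 40% early, over 60% late) it is late; where it lies on the way, in per cent of the stretch, is another measure. The path has a single stage.

What is left of C1-C6 at the last point worth checking, with C3-C1 and C3-C6 beside it? 99% into the stretch of the path in which the bonds change, the electronic energy at B3LYP-D3(BJ)/def2-SVP in the gas phase stands at 7.6 kcal/mol above the complex of the two partners; C3-C1 is 1.53 Å long (bond order 0.91), C3-C6 is 1.50 Å long (0.97), C1-C6 is 2.44 Å long (0.02). The point at 99% of that stretch is not the path's end: its energy stands 13.9 kcal/mol above the minimum at the product end of the path. The step comes with a -6.3 kcal/mol reaction energy in electronic energy between the minima at the two ends of the path at B3LYP-D3(BJ)/def2-SVP in the gas phase.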